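`CC(C)Oc1ccc(-[c:8]2[n:6][n:3][n:2](C)[n:7]2)o1`

A methyl group sits on N2 and a furan ring sits on C8 in the reaction as drawn: `CC(C)Oc1ccc(-[c:8]2[n:6][n:3][n:2](C)[n:7]2)o1>>CC(C)Oc1ccc([C:8]#[N+:7][N-:2]C)o1.[N:6]#[N:3]`. As drawn, from left to right, this step is a loss of dinitrogen from a 2,5-disubstituted tetrazole to a nitrile imine.

What are you looking at on the left? The reactant `CC(C)Oc1ccc(-[c:8]2[n:6][n:3][n:2](C)[n:7]2)o1` is one molecule with two rings joined by a single bond. The tetrazole ring has five atoms, one carbon and four nitrogens. Walk round it and you meet C8, N6, N3, N2 and N7, with N7 bonded back to C8.

What sits on those atoms? N2 has N3 on one side, N7 on the other, and the methyl carbon as its third neighbour. C8 has N6, N7 and a carbon of the furan ring. N3, N6 and N7 carry no group at all: each is bonded only to its two ring neighbours. The furan ring bears an isopropoxy group on its other carbon next to the ring oxygen. No atom of the furan ring or the isopropoxy group has a label, and no bond of theirs is among those that change. The reactant as drawn carries no formal charge.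

Which bonds must break? Two of them, C8-N6 and N2-N3, the ring bonds on either side of N3-N6. The ring opens there, and two fragments stand on the right.

What is new in them? N3 and N6 make up dinitrogen, `N#N`, with a triple bond between them. In `C[N-:2][N+:7]#[C:8]c1ccc(OC(C)C)o1`, C8-N7 is a triple bond, N7 bears a positive formal charge, and N2 bears a negative formal charge beside its methyl group.

Both barriers count from the reactant at its lowest located minimum, at B3LYP-D3(BJ)/def2-SVP in the gas phase, with geometries and harmonic frequencies of that level; in this class one molecule passes through the saddle point. Zero-point energy is what a molecule's vibrations keep at absolute zero; a barrier takes in its change from starting point to saddle point. 42.5 kcal/mol in electronic energy, 38.9 kcal/mol with zero-point energy: a correction of -3.6 kcal/mol. 197 reactions of the class are counted: their median correction is -3.7 kcal/mol, and four of five run from -3.9 kcal/mol to -3.6 kcal/mol. Taking 3.7 kcal/mol off the electronic barrier of each of these reactions gave the one with zero-point energy to within 0.2 kcal/mol in at least four cases in five: the margin to keep. Here: 42.5 kcal/mol less 3.7 kcal/mol leaves 38.8 kcal/mol, against 38.9 kcal/mol computed: 0.1 kcal/mol apart, inside the margin.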